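`C[C:3](C)([CH:2]=O)[C@@H:6](N)O`

At the saddle point the reacting atoms C2, C3, C6 and H6 close a ring of four atoms, and every bond that changes lies in that ring. The starting molecule is `C[C:3](C)([CH:2]=O)[C@@H:6](N)O`. In it C3 carries two methyl groups, the aldehyde carbon C2 and the carbon C6; C6 in turn holds an amino group, a hydroxyl group and H6. What has to happen for `C[C:3](C)=[C:6](N)O` and `[CH2:2]=O` to come out? C3-C2 breaks, C6-H6 breaks, and C2-H6 forms, so that the aldehyde carbon departs with the hydrogen of its neighbour's neighbour. C3-C6 rises to a double bond in the same step.

Before any height is quoted, a sceptic asks what kind of number it is and from where it is counted. The convention is this: unless something else is named, an energy here is an electronic energy at B3LYP-D3(BJ)/def2-SVP in the gas phase, and a barrier is counted from the minimum at the reactant end of the path. The saddle point and the minima on both sides of it were optimised at B3LYP-D3(BJ)/def2-SVP; each of the other levels is a single point on those structures.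

How high is the barrier at the geometry's own level, and what does each further level make of the same step? In the calculation, the barrier in electronic energy above the minimum at the reactant end of the path in the gas phase, always with the saddle point and the minima on both sides as optimised at B3LYP-D3(BJ)/def2-SVP, comes to 56.6 kcal/mol at B3LYP-D3(BJ)/def2-SVP, 63.0 kcal/mol at M06-2X/def2-TZVP and 62.5 kcal/mol at ωB97M-V/def2-TZVP.

And what separates the two ends of the path? At the geometry's own level the calculation finds a reaction energy of 18.3 kcal/mol in electronic energy between the minima at the two ends of the path at B3LYP-D3(BJ)/def2-SVP in the gas phase. The second level yields a reaction energy of 20.3 kcal/mol in electronic energy between the minima at the two ends of the path at M06-2X/def2-TZVP//B3LYP-D3(BJ)/def2-SVP in the gas phase. The third level comes out with a reaction energy of 21.6 kcal/mol in electronic energy between the minima at the two ends of the path at ωB97M-V/def2-TZVP//B3LYP-D3(BJ)/def2-SVP in the gas phase.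

What remains to be known is the size of each shift in the barrier against the geometry's own level. For the second level, going from B3LYP-D3(BJ)/def2-SVP to M06-2X/def2-TZVP//B3LYP-D3(BJ)/def2-SVP, in electronic energy in the gas phase, raises the barrier, counted from the minimum at the reactant end of the path, by 6.4 kcal/mol. For the third level, going from B3LYP-D3(BJ)/def2-SVP to ωB97M-V/def2-TZVP//B3LYP-D3(BJ)/def2-SVP, in electronic energy in the gas phase, raises the barrier, counted from the minimum at the reactant end of the path, by 5.9 kcal/mol.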